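For the bonds to make and break, start from the drawing: `Clc1cccc(/[CH:7]=[S+:1]/[O-:8])c1.FC(F)(F)[C:9]#[CH:2]>>FC(F)(F)[C:9]1=[CH:2][O:8][S:1][C@@H:7]1c1cccc(Cl)c1`. C7-C9 forms and O8-C2 forms, while C7-S1 drops to a single bond and C9-C2 drops to a double bond; nothing is cut outright, and no atom leaves.

The first molecule is `Clc1cccc(/[CH:7]=[S+:1]/[O-:8])c1`. It has a chain of three atoms, C7, S1 and O8, in that order. C7 has a double bond to S1, S1 bears a formal plus charge and O8 bears a formal minus charge. C7 carries one hydrogen and an aryl group: a phenyl ring with a chlorine meta to the point of attachment.

The second molecule is `FC(F)(F)[C:9]#[CH:2]`, trifluoropropyne, with a terminal triple bond between C9 and C2. C9 carries the trifluoromethyl group and C2 carries one hydrogen.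

The product is `FC(F)(F)[C:9]1=[CH:2][O:8][S:1][C@@H:7]1c1cccc(Cl)c1`, a ring of five atoms with one sulfur, one oxygen and three carbons, and it has no formal charges. Walking round the ring gives S1, C7, C9, C2, O8 and back to S1. C7 is a saturated ring carbon, drawn as a defined stereocentre, and it keeps its hydrogen and the chlorophenyl group. C9 keeps the trifluoromethyl group and has the one double bond of the ring, to C2. The aryl group and the trifluoromethyl group therefore end up on neighbouring ring carbons. C2 keeps its hydrogen and is the ring carbon bound to O8. The chlorine stays meta on the phenyl ring, outside the new ring. S1 carries no substituent, and its two neighbours are C7 and O8.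

49 reactions that we have computed ourselves make up a card of this reaction's class: each, as drawn, a 1,3-dipolar cycloaddition of a sulfine (a thiocarbonyl oxide) to an alkyne, each with a path that joins its two ends; all of them are computed here along the path that bonds the substituted carbon of the alkyne to the carbon end of the dipole, and vary in the group trans to the oxygen on the thiocarbonyl S-oxide's hydrogen-bearing carbon and in the group on the triple bond; the card was counted without this reaction, of which the same holds. A barrier counts from the separated molecules; all energies are electronic, at ωB97M-V/def2-TZVP//B3LYP-D3(BJ)/def2-SVP in the gas phase. From 14.8 kcal/mol to 23.4 kcal/mol run the middle eight tenths of the card's barriers; their median, 16.8 kcal/mol, is what the card estimates for this reaction. As an estimate for a member left out, the median of the others has a mean absolute error of 2.6 kcal/mol; for 53% of the members it lies within two kcal/mol. This reaction's calculated barrier is 14.6 kcal/mol. This barrier lies under the lower end of the span in which eight of ten of the card's barriers lie. The estimate missed by 2.2 kcal/mol, too high; that is about as large as the card's mean error of 2.6 kcal/mol. At the saddle point, for C7-C9 eight of ten of the card's reactions have 2.29 Å to 2.43 Å; their median, the estimate, is 2.35 Å, and the calculation gives 2.34 Å, 0.01 Å from it; for O8-C2 eight of ten of the card's reactions have 1.92 Å to 2.09 Å; their median, the estimate, is 2.02 Å, and the calculation gives 2.02 Å, 0.00 Å from it. C7-C9 is the longer of the two forming bonds in the card's estimate and in the calculation alike. The saddle point is early, judged by how far the bond changes have come.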